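`[BH3-:4][NH3+:7].C[C:2](C)=[N:5]c1ccccc1F`

Two methyl groups sit on C2 of the imine `C[C:2](C)=[N:5]c1ccccc1F`, and N5, the other end of the C2-N5 double bond, carries a benzene ring with a fluorine on the ring carbon next to the one bonded to N5. In the partner `[BH3-:4][NH3+:7]`, B4 bears three hydrogens, H4 among them, and a formal negative charge; N7 bears three hydrogens, H7 among them, and a formal positive charge; B4 and N7 are joined by a single bond. The reaction as drawn is `[BH3-:4][NH3+:7].C[C:2](C)=[N:5]c1ccccc1F>>[BH2:4][NH2:7].C[CH:2](C)[NH:5]c1ccccc1F`. The step drawn here, read from left to right, is a transfer of two hydrogens from an amine borane to an imine. On the boron side, the B4-H4 bond breaks and the H4-C2 bond forms: H4 passes from B4 to C2. On the nitrogen side, the H7-N7 bond breaks and the H7-N5 bond forms: H7 passes from N7 to N5. C2-N5 drops to a single bond. In the amine `C[CH:2](C)[NH:5]c1ccccc1F`, C2 carries the former H4 beside its two methyl groups, and N5 carries the former H7 beside its ring. In `[BH2:4][NH2:7]`, B4 and N7 hold two hydrogens each and are drawn with no formal charge. Every barrier is taken from the separated molecules; nothing was optimised in a solvent model: the gas-phase geometries are kept, and the energy in such a model is computed on them as they are; the barriers told here are electronic energies, all at B3LYP-D3(BJ)/def2-SVP. This step's barrier stands at 4.8 kcal/mol in the gas phase and at 15.9 kcal/mol in a conductor-like polarizable continuum model of acetonitrile: the change of medium shifts the barrier by +11.1 kcal/mol. Taking the 117 counted steps of the class together, the barrier shifts by a median of +9.4 kcal/mol, in eight of ten steps by +6.9 kcal/mol to +11.1 kcal/mol; this step is one of the counted; it lies at the upper edge of that span. As for a further step of this class, the barrier in the conductor-like model of acetonitrile is estimated as the one in the gas phase plus 9.4 kcal/mol; the margin that goes with the estimate is 2.5 kcal/mol, the farthest that the span runs from its median; the margin is on the shift alone, not on how true the continuum model is. With this step's own numbers the rule reads 4.8 kcal/mol plus 9.4 kcal/mol, or 14.2 kcal/mol; computed in the conductor-like model of acetonitrile, the barrier is 15.9 kcal/mol; the two lie 1.7 kcal/mol apart, inside the margin; the barrier in the gas phase, left as it is, lies 11.1 kcal/mol from the value computed in the conductor-like model of acetonitrile. B3LYP-D3(BJ)/def2-SVP puts this step's gas-phase barrier too low: on the same geometries ωB97M-V/def2-TZVP gives 13.3 kcal/mol.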